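How far along its path does the saddle point lie in `[CH3:5][OH:8].C[C:6](C)=[N:9]c1ccccc1Cl>>[CH2:5]=[O:8].C[CH:6](C)[NH:9]c1ccccc1Cl`?

Start with the bonds that have to be made and broken. Two bonds form, H5-C6 and H8-N9. Two bonds break, H5-C5 and O8-H8. In the same step C5-O8 rises to a double bond and C6-N9 drops to a single bond. Those are the six changes to keep in view, and they all lie among four heavy atoms, C5, O8, C6 and N9, and two hydrogens, H5 and H8.

The step drawn here, read from left to right, is an uncatalysed transfer of two hydrogens from an alcohol to an imine.

Now take the molecules one at a time, and look at what each reacting atom carries. The alcohol `[CH3:5][OH:8]` is methanol. Its carbon, C5, carries three hydrogens, one of which is H5, and its oxygen, O8, carries H8. Apart from those hydrogens, C5 has O8 as its sole neighbour, with no carbon group on it.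

The imine `C[C:6](C)=[N:9]c1ccccc1Cl` is the molecule that takes up both hydrogens. Its carbon, C6, carries two methyl groups and is doubly bonded to N9. As drawn, neither C6 nor N9 holds a hydrogen. N9 bears a benzene ring, and that six-membered ring has a chlorine on the ring carbon next to the one joined to N9. The nitrogen therefore carries an aryl group with an ortho chlorine, and the imine carbon carries two identical methyl groups. All the species on both sides are neutral, with no formal charges.

Follow the two hydrogens along the drawing. H5 goes from one carbon to another, C5 to C6. H8 goes from one heteroatom to another, O8 to N9.

That leaves the two products. The carbonyl compound `[CH2:5]=[O:8]` is formaldehyde: C5 keeps its two remaining hydrogens and is doubly bonded to O8. In the amine `C[CH:6](C)[NH:9]c1ccccc1Cl`, C6 holds its two methyl groups, the former H5 and N9, and N9 holds the former H8, C6 and the chlorinated ring. The methyl groups, the ring and the chlorine appear unchanged on the two sides of the drawing.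

Counted from the complex of the two partners, the energies are electronic, at B3LYP-D3(BJ)/def2-SVP in the gas phase; how far a bond has come is measured by the share made of its change in Wiberg bond order from end to end of the path.

This step's barrier is 31.4 kcal/mol and its reaction energy +10.2 kcal/mol.

At the saddle point H5-C6 measures 1.51 Å (bond order 0.33), H8-N9 measures 1.11 Å (bond order 0.65), H5-C5 measures 1.27 Å (bond order 0.59) and O8-H8 measures 1.45 Å (bond order 0.23).

At the saddle point the four forming and breaking bonds have come 54% of their way on the mean; its class, 76 steps computed alike, has a median of 52%, with eight of ten from 49% to 56%: this step lies inside that span.

Up to a reaction energy of +3.8 kcal/mol, their median, these steps make up the less uphill half, with saddle points at a median of 50%; the other half at 54%: in this class the bonds have come less far at the saddle points of the less uphill steps; this step is of the more uphill half.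

Three classes computed alike, in the order of their median reaction energies, each with that median and with the median of how far the bonds have come at its saddle points: 129 steps of the kind a 1,3-dipolar cycloaddition of a nitrile oxide to an alkyne: -76.2 kcal/mol, 18%; 151 steps of the kind a transfer of two hydrogens from an amine borane to a carbonyl group: -16.4 kcal/mol, 38%; this step's own class, 76 steps: +3.8 kcal/mol, 52%.

Eight of ten or more of the steps of this step's class keep within 4 points of its median; allow for as much on a next step of the class; less far the less uphill that next step is. This step's barrier is better taken from ωB97M-V/def2-TZVP, which on the same geometries gives 38.7 kcal/mol.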